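In `C[S@@:4](=[O:3])[C:2]1(C#N)CCCC[CH2:6]1>>C[S:4][OH:3].N#C[C:2]1=[CH:6]CCCC1`, which bonds have to be made, which have to be broken, and what stands on each side?

The step drawn here, read from left to right, is a sulfoxide syn elimination.

One bond has to be made, H6-O3, and two have to be broken, H6-C6 and C2-S4. Take the left side next, where a single molecule stands, a sulfoxide. Its sulfur, S4, carries a methyl group, the oxygen O3 and the ring carbon C2, and it is drawn as a stereocentre. The ring is a cyclohexane of six carbons. C2 bears the cyano group and has no hydrogen of its own. Its ring neighbour C6 is a methylene carbon, and H6 is one of the two hydrogens there. The right side holds two separate molecules. In the sulfur-containing one, S4 is bonded to the methyl group and to O3, and O3 carries the former H6 as a hydroxyl group. The sulfur-oxygen link, drawn double on the left, is drawn single here, and S4 has no stereo mark. The other molecule is a cyclohexene, in which C6-C2 rises to a double bond. C2 bears the cyano group at one end of that double bond, and C6 carries one hydrogen at the other end.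

One set of geometries, optimised at B3LYP-D3(BJ)/def2-SVP, serves both levels; reaction energies are differences between the separate, relaxed molecules of the two sides; all energies are electronic energies in the gas phase. At B3LYP-D3(BJ)/def2-SVP this step's reaction energy is 9.4 kcal/mol; at B3LYP-D3(BJ)/def2-TZVP it is 14.0 kcal/mol: a shift of +4.6 kcal/mol. Over 121 counted steps of this class, the median shift is +4.7 kcal/mol and eight of ten fall between +2.9 kcal/mol and +6.1 kcal/mol; among those counted, this step lies inside that span. For a further step in this class, its reaction energy at B3LYP-D3(BJ)/def2-SVP plus 4.7 kcal/mol stands for the one at B3LYP-D3(BJ)/def2-TZVP, with a margin of 1.8 kcal/mol (how far that span reaches from its median); what the margin covers is the shift's spread among the counted steps, not the error of either level. On this step: 9.4 kcal/mol plus 4.7 kcal/mol gives 14.1 kcal/mol, where B3LYP-D3(BJ)/def2-TZVP gives 14.0 kcal/mol, 0.1 kcal/mol away, inside the margin; without the median shift the two values lie 4.6 kcal/mol apart.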